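Two bonds have to be made in `C[C:4]#[N+:9][CH2-:1].C[C:8]#[C:2]c1ccccn1>>C[C:4]1=[N:9][CH2:1][C:2](c2ccccn2)=[C:8]1C`, C4-C8 and C1-C2, while C8-C2 drops to a double bond and the carbon-nitrogen triple bond at N9 gives way to a double bond. The step drawn here, read from left to right, is a 1,3-dipolar cycloaddition of a nitrile ylide to an alkyne. The ylide carries a methyl group on C4, which is triply bonded to N9. N9 bears the formal positive charge and is singly bonded to C1, a methylene end with the formal negative charge. In the alkyne, C8 carries a methyl group and C2 carries a pyridine ring, attached through the ring carbon next to the ring nitrogen. C1 meets the alkyne carbon that bears the pyridine ring, and C4 meets the alkyne carbon that bears the methyl group. The product is neutral, with a new five-membered ring of C4, N9, C1, C2 and C8, in which C1 is a methylene carbon between N9 and C2, and the double bonds lie between C4 and N9 and between C2 and C8. Both barriers are electronic energies in the gas phase, counted from the separated molecules, on geometries from B3LYP-D3(BJ)/def2-SVP. At B3LYP/def2-SVP this step's barrier is 11.6 kcal/mol, at B3LYP-D3(BJ)/def2-SVP 4.3 kcal/mol: a move by -7.3 kcal/mol. In its class, 143 steps computed alike, the same change comes to -6.3 kcal/mol in the median and to between -9.1 kcal/mol and -5.2 kcal/mol in eight of ten: this step lies inside that span. The rule to carry over to a next step of this class computed alike: barrier at B3LYP/def2-SVP plus the class's median gives the barrier at B3LYP-D3(BJ)/def2-SVP, within 2.8 kcal/mol for eight of ten or more of the steps counted. Left as it stands, this step's 11.6 kcal/mol at B3LYP/def2-SVP lies 7.3 kcal/mol from its barrier at B3LYP-D3(BJ)/def2-SVP; once the median is added the distance is 1.0 kcal/mol (the sum: 5.3 kcal/mol): within the allowance. This step belongs to the 143 steps counted.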